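`O=[C:7](O)[NH2:4].CO[C:1](C)=[CH2:5]>>CO[C:1](C)([C:7](=O)O)[CH2:5][NH2:4]` sets carbamic acid, an amino group joined to a carboxyl carbon, against an enol ether whose double bond carries a methyl and a methoxy group at one end and is a methylene at the other. As drawn, C1-C7 forms, C5-N4 forms and C7-N4 breaks, and the reacting atoms make a ring of four at the transition state. In the calculation where the path begins, the two partners lie side by side in one complex.

In the order reactant end of the path, transition state, product end, the bonds that change have these Wiberg orders (IAO basis, at B3LYP-D3(BJ)/def2-SVP): C1-C7 0.00, 0.44, 0.90; C5-N4 0.00, 0.48, 1.03; C7-N4 1.18, 0.82, 0.01; C1-C5 1.83, 1.23, 0.96. C1-C7 joins the carboxyl carbon to the substituted alkene carbon, and C7-N4 is the bond of the acid to its amino group; of the bonds that form or break, C1-C7, which forms, has come furthest at the transition state, 49% of its change in bond order, and C7-N4, which breaks, least, 31%. The synchronicity at the transition state is 0.86: it is counted only over the bonds that form or break (C1-C7, C5-N4 and C7-N4), not over those that only change their order, and 1 would mean that all of them have gone through the same share of their change in bond order.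

The IAO charges on the labelled atoms, at B3LYP-D3(BJ)/def2-SVP, in e, again at the reactant end of the path, the transition state and the product end: C7 0.59, 0.54, 0.51; N4 -0.50, -0.44, -0.55; C5 -0.40, -0.14, -0.14; C1 0.22, 0.09, 0.19. C1 is the alkene carbon that bears the methoxy and the methyl group, and of the three places it is at the transition state that C1 is most negative: by 0.13 e against the reactant end of the path, by 0.10 e against the product end. C5 is the methylene end of the alkene, the carbon that receives the amino nitrogen, and among the labelled atoms C5 has become more positive by 0.26 e on the way to the transition state, more than any other. Reactant end of the path, transition state, product end: in that order, the sum of the Wiberg orders of the changing bonds that end at one atom: C1 (C1-C7 and C1-C5): 1.83, 1.67, 1.86, the transition state's the lowest of the three; C5 (C5-N4 and C1-C5): 1.83, 1.71, 1.99, the transition state's the lowest of the three. Lowest at the transition state, by 0.10 or more against both ends, in 95, neither lowest nor highest by that much in 5, highest in 0: that is how the sum of the orders of an atom's changing bonds stands in every 100 labelled atoms, in the steps computed for this set as this one was, that have two or more such bonds and are more negative at the transition state than at either end of the path; C1 is among the 95 with the lowest sum at the transition state.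

For the insertion of the alkene into the bond between carboxyl carbon and amino nitrogen, the computed path has a barrier of 71.3 kcal/mol in electronic energy above the separated molecules at ωB97M-V/def2-TZVP//B3LYP-D3(BJ)/def2-SVP in the gas phase.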